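`C[Si](C)(C)O[CH2:7][C:1][Cl:6]`

Bonds to make and break in this step: H7-C1 and H7-C7, in `C[Si](C)(C)O[CH2:7][C:1][Cl:6]>>C[Si](C)(C)O/[CH:7]=[CH:1]\[Cl:6]`. The step drawn here, read from left to right, is a 1,2-shift of hydrogen in a singlet carbene. H7-C1 is the new bond on the product side and H7-C7 is gone: H7 passes from C7 to C1. The molecule on the left is a chlorocarbene: C1 carries just two bonds, one to C7 and one to Cl6. C7 there is a methylene carbon holding H7, a second hydrogen, C1 and the oxygen of a trimethylsilyl ether; that oxygen links C7 to a silicon with three methyl groups. The molecule on the right is an alkene: C7-C1 rises to a double bond. On that side C1 holds Cl6, the former H7 and C7, and C7 holds one hydrogen, the oxygen and C1. The drawing puts the oxygen and Cl6 on the same side of the double bond. One set of geometries, optimised at B3LYP-D3(BJ)/def2-SVP, serves both levels; reaction energies are differences between the reactant and the product, each at its lowest located minimum; the comparison is of electronic energies in the gas phase. This step's reaction energy reads -63.9 kcal/mol at B3LYP-D3(BJ)/def2-SVP and -59.1 kcal/mol at ωB97M-V/def2-TZVP: a shift of +4.8 kcal/mol. Over 117 counted steps of this class, the median shift is +3.7 kcal/mol and eight of ten fall between +2.6 kcal/mol and +5.4 kcal/mol; among those counted, this step lies inside that span. For a further step in this class, the estimate of the reaction energy at ωB97M-V/def2-TZVP is the value at B3LYP-D3(BJ)/def2-SVP plus 3.7 kcal/mol, usually to within 1.7 kcal/mol (how far that span reaches from its median); the margin is on the shift between the two levels alone, not on how accurate either level is. For this step the rule yields -63.9 kcal/mol plus 3.7 kcal/mol, that is -60.2 kcal/mol; the value computed at ωB97M-V/def2-TZVP is -59.1 kcal/mol, 1.1 kcal/mol away, inside the margin.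

How often such an estimate holds was counted on some computed cases of the class; for further cases it may hold less often.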